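Two bonds have to be made in `C[C:7](Cl)=[C:3]=O.CC[C:6](C)=[C:4]=O>>CC[C@:6]1(C)[C:3](=O)[C@@:7](C)(Cl)[C:4]1=O`. C7-C4 forms, joining the carbon that bears chlorine and methyl to the central carbon of the other molecule. C3-C6 forms, joining the central carbon of the chlorinated molecule to the carbon that bears ethyl and methyl. C7-C3 drops to a single bond, and C6-C4 drops to a single bond. No bond breaks as drawn. The drawn product holds a four-membered ring with two carbonyl groups.

As drawn, from left to right, this step is a [2+2] cycloaddition of two ketenes to a cyclobutane-1,3-dione.

How high is the saddle point that lies between these structures? And when one figure is quoted as the barrier, to what kind of energy does that figure belong, and how far does it move from one kind to the next?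

Unless something else is named, an energy here is an electronic energy at ωB97M-V/def2-TZVP on geometries from B3LYP-D3(BJ)/def2-SVP in the gas phase, and a barrier is counted from the separated molecules. On that convention the calculation assigns the saddle point a barrier of 21.2 kcal/mol in electronic energy above the separated molecules at ωB97M-V/def2-TZVP//B3LYP-D3(BJ)/def2-SVP in the gas phase. Each figure that comes next belongs to this one saddle point; what differs is the kind of energy.

Zero-point energy is the next term to enter, and with it the step has a barrier of 21.9 kcal/mol in electronic energy with zero-point energy above the separated molecules at ωB97M-V/def2-TZVP//B3LYP-D3(BJ)/def2-SVP in the gas phase. For the correction itself, going from electronic energy to electronic energy with zero-point energy at B3LYP-D3(BJ)/def2-SVP in the gas phase moves the barrier, counted from the separated molecules, by 0.8 kcal/mol, which counts as about the same.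

The enthalpy of activation is the enthalpy difference between the saddle point and the separated molecules: the electronic energy difference corrected for zero-point and thermal energy and for the pressure-volume term. Here the step has a barrier of 21.3 kcal/mol in enthalpy above the separated molecules at ωB97M-V/def2-TZVP//B3LYP-D3(BJ)/def2-SVP in the gas phase. As a correction, going from electronic energy to enthalpy at B3LYP-D3(BJ)/def2-SVP in the gas phase moves the barrier, counted from the separated molecules, by 0.1 kcal/mol, which counts as about the same.

Free energy comes next, and the step then has a barrier of 35.3 kcal/mol in free energy (harmonic, 1 atm) above the separated molecules at ωB97M-V/def2-TZVP//B3LYP-D3(BJ)/def2-SVP in the gas phase. For the correction, going from electronic energy to free energy (harmonic, 1 atm) at B3LYP-D3(BJ)/def2-SVP in the gas phase raises the barrier, counted from the separated molecules, by 14.1 kcal/mol.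

Two further choices remain within free energy: how the low modes are treated and which standard state applies. With the low modes treated after Grimme, the step has a barrier of 35.9 kcal/mol in free energy (low modes after Grimme, 1 atm) above the separated molecules at ωB97M-V/def2-TZVP//B3LYP-D3(BJ)/def2-SVP in the gas phase, and going from electronic energy to free energy (low modes after Grimme, 1 atm) at B3LYP-D3(BJ)/def2-SVP in the gas phase raises the barrier, counted from the separated molecules, by 14.7 kcal/mol. Turning to the standard state, the harmonic treatment gives a barrier of 33.4 kcal/mol in free energy (harmonic, 1 M) above the separated molecules at ωB97M-V/def2-TZVP//B3LYP-D3(BJ)/def2-SVP in the gas phase, and going from electronic energy to free energy (harmonic, 1 M) at B3LYP-D3(BJ)/def2-SVP in the gas phase raises the barrier, counted from the separated molecules, by 12.2 kcal/mol. With both choices applied, the step has a barrier of 34.0 kcal/mol in free energy (low modes after Grimme, 1 M) above the separated molecules at ωB97M-V/def2-TZVP//B3LYP-D3(BJ)/def2-SVP in the gas phase, and going from electronic energy to free energy (low modes after Grimme, 1 M) at B3LYP-D3(BJ)/def2-SVP in the gas phase raises the barrier, counted from the separated molecules, by 12.8 kcal/mol.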